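Here is the board: `Cl/[C:5]([CH3:3])=[CH:7]/[CH:1]=[CH:6]\C=C\c1ccccc1>>Cl[C:5](=[CH2:3])/[CH:7]=[CH:1]\[CH2:6]/C=C/c1ccccc1`.

At first sight the forecaster thought of H3 leaving C3 for C6 through a cyclic transition state. As drawn, from left to right, this step is a [1,5]-sigmatropic hydrogen shift.

Let us read the atoms before we go on. C3 is a methyl carbon and carries H3. C3 is bonded to C5, and C5 also bears the chlorine. C5 is double-bonded to C7, C7 is singly bonded to C1, and C1 is double-bonded to C6. Beyond C6 the chain runs on through one more double bond to a phenyl ring. As drawn, H3-C6 forms and H3-C3 breaks. C3-C5 rises to a double bond, C7-C1 rises to a double bond, C5-C7 drops to a single bond, and C1-C6 drops to a single bond.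

What should the transition state look like, and how high should the climb be? The forecaster reasoned that the reactant should enjoy conjugation all the way from the chlorinated end to the phenyl ring. The forecaster argued that the product would break that conjugation at C6 and would trade an internal alkene for a terminal methylene. The forecaster concluded that the shift should cost free energy and should push the transition state past the midpoint of the hydrogen transfer. A second effect was expected to pull the other way. The forecaster thought that the forming bond should stay a little long because it goes to a secondary carbon carrying a styryl group. The two partial bonds were therefore expected to end up nearly equal, and the transition state was expected to be central. On the height, the forecaster judged that the delocalized cyclic array should get only mild extra help from the chlorine on C5 and from the extended conjugation. The forecaster reasoned that the rigid cyclic geometry would add an entropic cost on top.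

Now we turn to the calculation, and we begin with the height of the climb. Barriers are counted from the reactant at its lowest located minimum; unless something else is named they are given in free energy (harmonic, 1 M), in the gas phase, at ωB97X-D/def2-TZVP//B3LYP-D3(BJ)/def2-SVP. In the calculation, the barrier in free energy (harmonic, 1 M) above the reactant at its lowest located minimum in the gas phase, always with the saddle point and the minima on both sides as optimised at B3LYP-D3(BJ)/def2-SVP, comes to 41.5 kcal/mol at B3LYP-D3(BJ)/def2-SVP, 42.9 kcal/mol at M06-2X/6-31G(d), 43.5 kcal/mol at M06-2X/def2-TZVP, 40.3 kcal/mol at PBE0-D3(BJ)/def2-TZVP and 42.9 kcal/mol at ωB97X-D/def2-TZVP. The blind forecast of 35.0 kcal/mol for the barrier in free energy (harmonic, 1 M) above the reactant at its lowest located minimum at ωB97X-D/def2-TZVP//B3LYP-D3(BJ)/def2-SVP in the gas phase came out 7.9 kcal/mol too low.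

The step itself comes with a reaction energy of 9.3 kcal/mol in free energy (harmonic, 1 M) between the separate, relaxed molecules of the two sides at ωB97X-D/def2-TZVP//B3LYP-D3(BJ)/def2-SVP in the gas phase. The medium comes next. Going from the gas phase to the SMD (solvation model based on density) continuum model of acetonitrile at B3LYP-D3(BJ)/def2-SVP, in electronic energy, raises the barrier, counted from the reactant at its lowest located minimum, by 1.4 kcal/mol. Going from the gas phase to the SMD (solvation model based on density) continuum model of toluene at B3LYP-D3(BJ)/def2-SVP, in electronic energy, moves the barrier, counted from the reactant at its lowest located minimum, by 0.8 kcal/mol, which counts as about the same.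

Now we look at the two bonds to the travelling hydrogen. The departing bond starts with H3-C3 measuring 1.10 Å at the reactant end of the path. The optimised structure then has H3-C3 measuring 1.45 Å at the transition state. The forecast of 1.42 Å for H3-C3 came out 0.03 Å too short, which counts as a hit. On the receiving carbon we find H3-C6 measuring 1.45 Å. The forecast of 1.44 Å for H3-C6 came out 0.01 Å too short, which counts as a hit. The new bond settles at H3-C6 measuring 1.11 Å at the product end of the path.

For the bonds themselves, by bond order is meant the Wiberg bond order in the IAO basis, by charge the IAO charge, at B3LYP-D3(BJ)/def2-SVP. One end of the carbon chain shows C3-C5 with a bond order of 1.42 at the transition state and C5-C7 with a bond order of 1.33. The other end shows C7-C1 with a bond order of 1.56 and C1-C6 with a bond order of 1.26.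

Charges on the three atoms that handle the hydrogen come next. For the hydrogen we have H3 with a charge of 0.15 e at the reactant end of the path and H3 with a charge of 0.15 e at the transition state. The methyl carbon has C3 with a charge of -0.39 e at the reactant end of the path and C3 with a charge of -0.35 e at the transition state. The receiving carbon has C6 with a charge of -0.14 e at the reactant end of the path and C6 with a charge of -0.21 e at the transition state.

That leaves the look of the transition state, and we write the last lines on the board. Along the path the bonds change in one stage, and along the path H3-C3 and H3-C6 change together. The two bonds to the hydrogen show H3-C6 with a bond order of 0.44 at the transition state and H3-C3 with a bond order of 0.45. H3-C6 has covered 48% of the way to its product bond order, and H3-C3 has covered 53% of the way to its product bond order. The two forming and breaking bonds have made 50% of their change in bond order on average, alongside a synchronicity of 0.95 at the transition state. The blind forecast that the transition state would be central holds: the saddle point is central.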